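`CC(=O)[CH:1]=[N+:2]=[N-:9].FC(F)[C:8]#[CH:5]>>CC(=O)[C@H:1]1[N:2]=[N:9][C:8](C(F)F)=[CH:5]1`

`[CH2:1]=[N+:2]=[N-:9].FC(F)[C:8]#[CH:5]>>FC(F)[C:8]1=[CH:5][CH2:1][N:2]=[N:9]1`

Read from left to right, both reactions drawn here are of one class: each is a 1,3-dipolar cycloaddition of a diazo compound to an alkyne.

One swap separates the two drawings: C1 carries an acetyl group in the acetyl member and a hydrogen in that place in the hydrogen member. The swapped group sits directly on C1, an atom that gains a bond. Its carbonyl carbon stands outside the reacting atoms. Note for later: the hydrogen member's diazo compound is plain diazomethane, with two hydrogens on C1, while the acetyl member's has one hydrogen and the acetyl group there. Both diazo compounds have the chain C1, N2, N9, drawn with a positive charge on N2 and a negative charge on N9. The alkyne partner is the same in both: C8 bears a difluoromethyl group, C5 bears a hydrogen, and a triple bond joins them. Two bonds form, C1-C5 and N9-C8, and no pair of atoms comes apart. C1-N2 drops to a single bond, and C5-C8 is a double bond in the drawn product. Each product is a neutral five-membered ring of C1, N2, N9, C8 and C5, with a double bond between the two nitrogens. The difluoromethyl group stays on C8. C1 is now a saturated ring carbon, holding the acetyl group and a hydrogen in the acetyl member and two hydrogens in the hydrogen member.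

At 1.0 kcal/mol or less a gap counts as too close to call; the kind of energy and the medium stay the same throughout: electronic energy, in the gas phase; each structure is the one optimised at B3LYP-D3(BJ)/def2-SVP, whatever the level of its energy; both members' barriers are counted from the separated molecules.

The acetyl member comes to a barrier of 11.8 kcal/mol at B3LYP-D3(BJ)/def2-SVP, the hydrogen member to one of 9.6 kcal/mol; the gap is 2.2 kcal/mol, and the lower barrier is the hydrogen member's.

At B3LYP-D3(BJ)/def2-TZVP the barrier is 14.6 kcal/mol for the acetyl member and 11.5 kcal/mol for the hydrogen member; the hydrogen member's is the lower by 3.1 kcal/mol.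

Between B3LYP-D3(BJ)/def2-SVP and B3LYP-D3(BJ)/def2-TZVP the two barriers move by +2.8 kcal/mol (the acetyl member) and +1.9 kcal/mol (the hydrogen member); the gap between the two, counted as the hydrogen member's barrier less the acetyl member's, changes from -2.2 kcal/mol to -3.1 kcal/mol, by 0.9 kcal/mol.

Among 327 counted pairs that 313 reactions of the class form, 2.4 kcal/mol is the median size of a barrier's move and 0.4 kcal/mol that of a gap's; eight of ten gaps move by 1.0 kcal/mol or less; among the 226 pairs with a called gap at B3LYP-D3(BJ)/def2-SVP the order is the same at B3LYP-D3(BJ)/def2-TZVP for 201, the other way round for 1 and too close to call for 24; this pair is one of those counted.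

Where a further pair of the class comes in, the gap at B3LYP-D3(BJ)/def2-TZVP is estimated as the gap at B3LYP-D3(BJ)/def2-SVP, plus or minus 1.0 kcal/mol in eight cases of ten; a single barrier is another matter: its median move, 2.4 kcal/mol, is at least twice the gap's, 0.4 kcal/mol; these numbers leave aside how near either level comes to the truth.

With 0.9 kcal/mol, the move of this pair's gap lies within the 1.0 kcal/mol that eight of ten keep; and the order stands: the lower barrier is the hydrogen member's at B3LYP-D3(BJ)/def2-SVP and at B3LYP-D3(BJ)/def2-TZVP.

How often such an estimate holds was counted on some computed cases of the class; for further cases it may hold less often.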